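`C/[N+:8]([O-:7])=[CH:6]/c1ccccc1F.C/[CH:4]=[CH:1]\C=O`

The ring in which the bonds change holds five atoms, C6, N8, O7, C4 and C1, as drawn in `C/[N+:8]([O-:7])=[CH:6]/c1ccccc1F.C/[CH:4]=[CH:1]\C=O>>C[N:8]1[O:7][C@@H:4](C)[C@@H:1](C=O)[C@@H:6]1c1ccccc1F`. As drawn, from left to right, this step is a 1,3-dipolar cycloaddition of a nitrone to an alkene. On the one side stands a fluorinated benzene ring on C6 and a methyl group on N8. On the other, C1 carries the formyl group and C4 a methyl group.

Which bonds are involved? Two bonds form, C6-C1 and O7-C4. C6-N8 drops to a single bond, and C1-C4 drops to a single bond. The saddle point between the two ends of the path is endo, with formyl as the reference group, and s-cis.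

How high is that saddle point? One saddle point can be quoted as several numbers. In what comes now, energies are given in electronic energy at ωB97M-V/def2-TZVP//B3LYP-D3(BJ)/def2-SVP in the gas phase and a barrier is counted from the separated molecules, unless something else is named. By that convention the calculation finds a barrier of 8.7 kcal/mol at ωB97M-V/def2-TZVP//B3LYP-D3(BJ)/def2-SVP in the gas phase, in electronic energy, above the separated molecules.

What happens to this number as the kind of energy is changed? The vibrations enter through their zero-point levels, and the same saddle point carries a barrier of 10.2 kcal/mol at ωB97M-V/def2-TZVP//B3LYP-D3(BJ)/def2-SVP in the gas phase, in electronic energy with zero-point energy, above the separated molecules. Enthalpy comes next, with a barrier of 9.6 kcal/mol at ωB97M-V/def2-TZVP//B3LYP-D3(BJ)/def2-SVP in the gas phase, in enthalpy, above the separated molecules. The step to free energy brings a barrier of 23.6 kcal/mol at ωB97M-V/def2-TZVP//B3LYP-D3(BJ)/def2-SVP in the gas phase, in free energy (harmonic, 1 atm), above the separated molecules.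

And the soft vibrations? In the treatment of low modes after Grimme, the entropy of each vibration lies between that of a harmonic oscillator and that of a free rotor, the softer the vibration the closer to the rotor, while zero-point energy and enthalpy stay harmonic. This treatment yields a barrier of 24.3 kcal/mol at ωB97M-V/def2-TZVP//B3LYP-D3(BJ)/def2-SVP in the gas phase, in free energy (low modes after Grimme, 1 atm), above the separated molecules.

What does the standard state contribute? The harmonic treatment now stands at a barrier of 21.7 kcal/mol at ωB97M-V/def2-TZVP//B3LYP-D3(BJ)/def2-SVP in the gas phase, in free energy (harmonic, 1 M), above the separated molecules. The treatment after Grimme stands at a barrier of 22.4 kcal/mol at ωB97M-V/def2-TZVP//B3LYP-D3(BJ)/def2-SVP in the gas phase, in free energy (low modes after Grimme, 1 M), above the separated molecules.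

From where is the barrier counted? The two partners can be taken as separated molecules or as the complex that they form, and the complex is the minimum at the reactant end of the path. From this second zero the calculation has a barrier of 16.9 kcal/mol at ωB97M-V/def2-TZVP//B3LYP-D3(BJ)/def2-SVP in the gas phase, in electronic energy, above the complex of the two partners. The free energy of the last paragraph now comes to a barrier of 19.0 kcal/mol at ωB97M-V/def2-TZVP//B3LYP-D3(BJ)/def2-SVP in the gas phase, in free energy (low modes after Grimme, 1 M), above the complex of the two partners.

How far apart do the two zeros lie at the level of the geometries? Counted from the complex of the two partners the barrier in electronic energy at B3LYP-D3(BJ)/def2-SVP in the gas phase is 10.9 kcal/mol higher than counted from the separated molecules. The depth of the complex is no sharp number here: in a double-zeta basis close partners borrow each other's basis functions, and that lowers both the complex and the transition state by a few kcal/mol against the separated molecules.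

Where does the step lead? The path has a reaction energy of -9.7 kcal/mol at B3LYP-D3(BJ)/def2-SVP in the gas phase, in electronic energy, between the minima at the two ends of the path. The step shows a reaction energy of -20.6 kcal/mol at ωB97M-V/def2-TZVP//B3LYP-D3(BJ)/def2-SVP in the gas phase, in electronic energy, between the minima at the two ends of the path.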